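`C#C[C:1](C)([OH:4])[CH3:5].O=[C:6]=[O:2]`

Before anything is claimed, what does the drawing itself show? C1 carries four groups: the hydroxyl oxygen O4 with its hydrogen H4, the methyl carbon C5, a second methyl group and an ethynyl group. C6 is the central carbon of carbon dioxide, and O2 is one of its two oxygens. The reaction as drawn is `C#C[C:1](C)([OH:4])[CH3:5].O=[C:6]=[O:2]>>O=[C:6]([OH:2])[CH3:5].C#C[C:1](C)=[O:4]`.

Which bonds must change? Two bonds form, C5-C6 and O2-H4, and two break, C5-C1 and H4-O4. C1-O4 rises to a double bond, and C6-O2 drops to a single bond. On the right stand a carboxylic acid built on C6 and a ketone at C1, which still bears its ethynyl group. At the transition state the atoms O4, C1, C5, C6, O2 and H4 make up a ring of six atoms. The drawing names the bonds and stays silent on cost and sequence, so those two matters have to be asked about.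

What should such a step cost? The forecaster reasoned that cleaving C5-C1 would be the expensive part. It argued that nothing on C5 would stabilise negative charge. Carbon dioxide should be a reluctant electrophile, and the only push would come from O4 once H4 had moved away.

In what sequence should the bonds move? The forecaster reasoned that the proton would be mobile. H4 should therefore reach O2 ahead of any motion of the carbon framework. The O2-H4 bond would then form earlier than C5-C6, and the charge on O4 would push out C5.

Where should the saddle point lie? The forecaster judged the reorganisation of the heavy atoms to be the hard event. The transition state should therefore look like the products, with C5-C1 largely broken, and it would be late. The forecaster expected a single stage, with one saddle and no intermediate.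

Those are expectations, and each needs testing. Every energy from here on needs a stated convention. Barriers are counted from the complex of the two partners; unless something else is named they are given in electronic energy, in the gas phase, at B3LYP-D3(BJ)/def2-SVP. How far a bond has come needs a measure too, and here bond orders are Wiberg bond orders in the IAO basis.

Take the four labelled bonds that form or break, and ask of each how long it is and what bond order it has at a first point on the path. 24% into the stretch of the path in which the bonds change, the electronic energy at B3LYP-D3(BJ)/def2-SVP in the gas phase stands at 53.3 kcal/mol above the complex of the two partners; C5-C6 is 2.32 Å long (bond order 0.08), O2-H4 is 1.68 Å long (0.09), C5-C1 is 2.01 Å long (0.77), H4-O4 is 0.98 Å long (0.77).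

What has to be known next is where the climb ends. The transition state lies at 58% of the stretch of the path in which the bonds change. The saddle point is where the same four bonds need checking: 58% into the stretch of the path in which the bonds change, the electronic energy at B3LYP-D3(BJ)/def2-SVP in the gas phase stands at 74.2 kcal/mol above the complex of the two partners; C5-C6 is 1.99 Å long (bond order 0.45), O2-H4 is 1.48 Å long (0.21), C5-C1 is 2.30 Å long (0.35), H4-O4 is 1.03 Å long (0.64).

The point at 58% of that stretch is not the path's end: its energy stands 61.0 kcal/mol above the minimum at the product end of the path. The whole step carries a reaction energy of 13.2 kcal/mol in electronic energy between the minima at the two ends of the path at B3LYP-D3(BJ)/def2-SVP in the gas phase.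

How high is the step when stated as a barrier? The calculation gives a barrier of 74.2 kcal/mol in electronic energy above the complex of the two partners at B3LYP-D3(BJ)/def2-SVP in the gas phase. Beside it stands a barrier of 82.9 kcal/mol in electronic energy above the complex of the two partners at ωB97M-V/def2-TZVP//B3LYP-D3(BJ)/def2-SVP in the gas phase. The blind forecast of 50.0 kcal/mol for the barrier in electronic energy above the complex of the two partners at B3LYP-D3(BJ)/def2-SVP in the gas phase lies 24.2 kcal/mol under the calculated value.

Do the bonds change together or one after the other? The test is to ask of each bond where along the stretch it reaches its midpoint. C5-C1 is half changed at 48% of the stretch of the path in which the bonds change, and O2-H4 is half changed at 73% of that stretch. And the carbon-carbon bond that forms? C5-C6 is half changed at 60% of that stretch. What of the two bonds to H4 and the one that breaks? Along the path O2-H4 lags behind C5-C1. The forecast that H4 would reach O2 ahead of any motion of the carbon framework therefore does not hold.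

For the pair C5-C6 and O2-H4: the blind forecast that O2-H4 would change before C5-C6 along the path has the numbers leaning against it: they put C5-C6 ahead, though not by enough on every measure for a firm call.

And at the saddle point itself, how do the bonds to H4 stand? At the transition state, O2-H4 is less advanced than C5-C1, and H4-O4 and O2-H4 are about equally far along at the transition state.

As for the place of the saddle point, the blind forecast that the transition state would be late does not hold: judged by how far the bond changes have come, the transition state is central.

One question is left, the number of stages on the path. The forecast that the path would run in one stage holds: the path has a single stage.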